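Bonds to make and break, read from `C[C:9](C)=[CH:2][CH2:6][S@:4](C)=[O:7]>>C[C:9](C)([CH:2]=[CH2:6])[O:7][S:4]C`: C9-O7 forms, C6-S4 breaks. As drawn, from left to right, this step is a [2,3]-sigmatropic rearrangement of an allylic sulfoxide or selenoxide (the Mislow-Evans type). In the reactant, S4 holds a methyl group, the oxygen O7 by a double bond, and the methylene carbon C6, and it is drawn with a defined configuration. C6 is attached to C2, which carries one hydrogen and is double-bonded to C9; C9 bears two methyl groups. On the product side, C2-C6 rises to a double bond, which makes C6 a terminal methylene end, and C9-C2 drops to a single bond. S4-O7 drops to a single bond as well, and S4 has two partners there, O7 and its methyl group. C9 in the product holds O7, C2 and two methyl groups. The level is B3LYP-D3(BJ)/def2-SVP throughout, and the kind of energy is electronic; the zero of every barrier is the reactant at its lowest located minimum; the geometries are those optimised in the gas phase, and a solvent model enters by single-point energies on them. This step has a barrier of 11.6 kcal/mol in the gas phase and one of 13.4 kcal/mol in a conductor-like polarizable continuum model of toluene: the change of medium shifts the barrier by +1.8 kcal/mol. Among the steps counted for the class, 157 in all, the same change of medium shifts the barrier by +1.5 kcal/mol in the median, and by +1.0 kcal/mol to +1.8 kcal/mol in eight of ten; this step, itself counted, lies at the upper edge of that span. Turning to a further step of this class, the barrier in the conductor-like model of toluene is estimated as the one in the gas phase plus 1.5 kcal/mol, in most cases within 0.5 kcal/mol, the farthest that the span runs from its median; that margin is on the change of medium alone. On the present step 11.6 kcal/mol plus 1.5 kcal/mol comes out at 13.1 kcal/mol; computed in the conductor-like model of toluene, the barrier is 13.4 kcal/mol; the gap, 0.3 kcal/mol, lies inside the margin; had nothing been added, 1.8 kcal/mol would lie between the two.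

How often such an estimate holds was counted on some computed cases of the class; for further cases it may hold less often.

B3LYP-D3(BJ)/def2-SVP puts this step's gas-phase barrier too low: on the same geometries ωB97M-V/def2-TZVP gives 24.3 kcal/mol.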